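What does "the barrier" of the step `C=C/[CH:3]=[N+:7](/C)[O-:6].C[N:5]=[CH2:2]>>C=C[C@@H:3]1[N:7](C)[O:6][N:5](C)[CH2:2]1` stand for, and how high is it?

The bonds change in a ring of five atoms: C3, N7, O6, N5 and C2. On the left stand two molecules. In the first, C3 carries a vinyl group and is double-bonded to N7, which bears a formal positive charge, a methyl group and O6, with its formal negative charge. In the second, C2 is double-bonded to N5, which bears a methyl group. Two bonds form, C3-C2 and O6-N5. C3-N7 drops to a single bond, and so does C2-N5. The product is a neutral ring with N7, O6 and N5 in a row, and the vinyl group stays on C3. The transition state is endo. The step drawn here, read from left to right, is a 1,3-dipolar cycloaddition of a nitrone to an imine. This way round is computed here as a rival to the other one; whether partners of these two kinds take it in an experiment is not said here.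

One saddle point joins these two sides, yet its height can be quoted as several numbers. How high is it in bare electronic energy? Where does it stand as zero-point energy, enthalpy and free energy are taken in turn? What do the treatment of low modes and the standard state do to it? And from which zero is it counted?

Barriers are counted from the separated molecules; unless something else is named they are given in electronic energy, in the gas phase, at ωB97M-V/def2-TZVP//B3LYP-D3(BJ)/def2-SVP. The calculation gives a 28.6 kcal/mol barrier in electronic energy above the separated molecules at ωB97M-V/def2-TZVP//B3LYP-D3(BJ)/def2-SVP in the gas phase. Vibrations enter next, and the saddle point now carries a 30.1 kcal/mol barrier in electronic energy with zero-point energy above the separated molecules at ωB97M-V/def2-TZVP//B3LYP-D3(BJ)/def2-SVP in the gas phase. The next rung has a 29.2 kcal/mol barrier in enthalpy above the separated molecules at ωB97M-V/def2-TZVP//B3LYP-D3(BJ)/def2-SVP in the gas phase.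

The quantity that comes next is the difference between the transition state and the reactants at a stated temperature and standard state, the one that enters a rate constant.

On this scale the two partners meet a 42.6 kcal/mol barrier in free energy (harmonic, 1 atm) above the separated molecules at ωB97M-V/def2-TZVP//B3LYP-D3(BJ)/def2-SVP in the gas phase. Another treatment of the low modes brings a 42.8 kcal/mol barrier in free energy (low modes after Grimme, 1 atm) above the separated molecules at ωB97M-V/def2-TZVP//B3LYP-D3(BJ)/def2-SVP in the gas phase. At the other standard state these two treatments give a 40.7 kcal/mol barrier in free energy (harmonic, 1 M) above the separated molecules at ωB97M-V/def2-TZVP//B3LYP-D3(BJ)/def2-SVP in the gas phase and a 40.9 kcal/mol barrier in free energy (low modes after Grimme, 1 M) above the separated molecules at ωB97M-V/def2-TZVP//B3LYP-D3(BJ)/def2-SVP in the gas phase.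

The second zero is the complex of the partners, the minimum at the reactant end of the path. Taken from that minimum, the saddle point shows a 32.2 kcal/mol barrier in electronic energy above the complex of the two partners at ωB97M-V/def2-TZVP//B3LYP-D3(BJ)/def2-SVP in the gas phase. The same start offers a 34.9 kcal/mol barrier in free energy (low modes after Grimme, 1 atm) above the complex of the two partners at ωB97M-V/def2-TZVP//B3LYP-D3(BJ)/def2-SVP in the gas phase. How far apart do the two zeros lie? Counted from the complex of the two partners the barrier in electronic energy at B3LYP-D3(BJ)/def2-SVP in the gas phase is 6.1 kcal/mol higher than counted from the separated molecules. One caution: in a basis of this size each partner borrows the other's basis functions once the two are close, which lowers the complex and the transition state by a few kcal/mol against the separated molecules (basis-set superposition).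

Where does the step lead? The path shows a reaction energy in electronic energy between the minima at the two ends of the path at B3LYP-D3(BJ)/def2-SVP in the gas phase that comes to 16.9 kcal/mol. The calculation finds a reaction energy in electronic energy between the minima at the two ends of the path at ωB97M-V/def2-TZVP//B3LYP-D3(BJ)/def2-SVP in the gas phase that comes to 8.5 kcal/mol.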